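On seeing the structures, the forecaster thought at once of the small ring as the weak point of the molecule. The reactant `[H]/[N:5]=[C:6](\N)[N:1]1[N:9]=[CH:3]1` holds a ring of three atoms, N1, N9 and C3, with a double bond drawn between N9 and C3. N1 carries the outside group: the carbon C6, which bears an amino group and the imine nitrogen N5. The product `N[c:6]1[nH:5][cH:3][n:9][n:1]1` is a ring of five atoms, made up of N5, C6, N1, N9 and C3, with the amino group still on C6 and the hydrogen still on N5. To get from one to the other, C3-N1 breaks and N5-C3 forms. The atoms that take part, N5, C6, N1 and C3, make a ring of four at the transition state.

The forecaster reasoned that the three-membered ring was an unhappy arrangement both in its angles and in its electrons. It reasoned that cutting the bond from C3 to N1 would relieve both troubles at once, so that this bond should be weak and cheap to break. The forecaster pictured C3 swinging outward about N9 while the lone pair of N5 closed onto it. It thought that the amino group on C6 would push electrons toward N5 and should help the closure. The forecaster held that the product would be much the more stable of the two ends. From so poor a start and so good a finish it expected an early transition state. The breaking bond should then be stretched only somewhat beyond an ordinary single bond. The new contact was expected to be still long, since the forecaster thought that N5 would have some way to travel across the link through C6 and N1. The barrier, the forecaster argued, should be low, and it should be set by the cost of starting to unhinge the small ring.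

Now to what the calculation gives, geometry to begin with. The starting structure has a C3-N1 distance of 1.40 Å at the reactant end of the path. At the saddle point the calculation finds lengths of 1.69 Å for N5-C3 and 1.72 Å for C3-N1 at the transition state. The finished ring shows an N5-C3 distance of 1.38 Å at the product end of the path.

How far have the two bonds changed at that point? A word on terms: by bond order is meant the Wiberg bond order in the IAO basis, by charge the IAO charge, at B3LYP-D3(BJ)/def2-SVP. The calculation gives N5-C3 with a bond order of 0.63 at the transition state and C3-N1 with a bond order of 0.59. In terms of progress, N5-C3 has made 53% of its change in bond order, and C3-N1 has made 43% of its change in bond order. The bonds of the link take part as well: the calculation gives N5-C6 with a bond order of 1.30 and C6-N1 with a bond order of 1.31. As for the course of the path, along the path the bonds change in one stage, and the calculation assigns it a synchronicity of 0.90 at the transition state. The charges can be followed too. N5 goes from a charge of -0.54 e on N5 at the reactant end of the path to a charge of -0.46 e on N5 at the transition state. C3 goes from a charge of 0.16 e on C3 at the reactant end of the path to a charge of 0.20 e on C3 at the transition state.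

What does it cost? On conventions: what follows is electronic energy at ωB97M-V/def2-TZVP on geometries from B3LYP-D3(BJ)/def2-SVP in the gas phase wherever nothing else is named, with each barrier counted from the minimum at the reactant end of the path. The calculation gives a 32.0 kcal/mol barrier in electronic energy above the minimum at the reactant end of the path at ωB97M-V/def2-TZVP//B3LYP-D3(BJ)/def2-SVP in the gas phase. Checked with three functionals, on this one geometry the barrier in electronic energy above the minimum at the reactant end of the path in the gas phase comes to 32.4 kcal/mol at B3LYP-D3(BJ)/def2-SVP, 33.1 kcal/mol at M06-2X/def2-TZVP and 32.0 kcal/mol at ωB97M-V/def2-TZVP. For the whole step the calculation gives a reaction energy of -62.8 kcal/mol in electronic energy between the minima at the two ends of the path at ωB97M-V/def2-TZVP//B3LYP-D3(BJ)/def2-SVP in the gas phase.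

That leaves the guesses, one at a time. On the height of the climb: the blind forecast of 13.0 kcal/mol for the barrier in electronic energy above the minimum at the reactant end of the path at ωB97M-V/def2-TZVP//B3LYP-D3(BJ)/def2-SVP in the gas phase came out 19.0 kcal/mol too low. On the look of the saddle point: the blind forecast that the transition state would be early does not hold: this is a central transition state. On the forming bond: the blind forecast of 2.30 Å for N5-C3 at the transition state came out 0.61 Å too long. On the breaking bond: the forecast of 1.82 Å for C3-N1 came out 0.10 Å too long, which counts as a hit.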